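The question is how high the barrier of this step stands and what its transition state looks like. The forecaster could see the structures, the bonds that change, the level and the medium; it could see no number of the calculation. The reaction as drawn is `C[C:2](C)=[CH:9][CH:6]=[O:1].CS[C:5](C)=[CH2:3]>>CS[C@:5]1(C)[O:1][CH:6]=[CH:9][C:2](C)(C)[CH2:3]1`.

As drawn, from left to right, this step is a hetero-Diels-Alder reaction of a heterodiene with an alkene.

Partner A is `C[C:2](C)=[CH:9][CH:6]=[O:1]`, which bears O1, C2, C6 and C9, and partner B is `[CH2:3]=[C:5](C)SC`, which bears C3 and C5. In partner A, C2 bears two methyl groups and is doubly bonded to C9, and C6 carries the doubly bonded O1. In partner B, C5 bears a methyl group and a methylthio group and is doubly bonded to the methylene carbon C3. Two bonds form, C2-C3 and O1-C5, and a ring of six atoms closes. C2-C9, C6-O1 and C3-C5 each drop to a single bond, and C9-C6 rises to a double bond.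

From these structures the forecaster reasoned that the sulfur lone pair would push electron density onto C3. It expected C2 to be the most electrophilic site of partner A. It reasoned that O1 would reach toward C5 only once positive charge began to build on that carbon. The forecaster concluded that C2-C3 should be considerably further along than O1-C5 and that the oxygen-carbon distance should stay the longer one. The forecaster expected the two methyl groups on C2 to make the carbon-carbon bond costly to form. The methyl group on C5 should add to that cost. The forecaster judged partner B a moderate donor, and it expected only modest polarization to help the step. The forecaster inferred a value for the barrier from these points. The forecaster reasoned that both forming bonds would be long and that the step would run downhill. The forecaster concluded that the transition state should be early.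

Turning to the calculation, unless something else is named, barriers are counted from the complex of the two partners and given in free energy (low modes after Grimme, 1 M), in the gas phase, at ωB97M-V/def2-TZVP//B3LYP-D3(BJ)/def2-SVP. The overall step comes with a -13.2 kcal/mol reaction energy in free energy (low modes after Grimme, 1 M) between the minima at the two ends of the path at ωB97M-V/def2-TZVP//B3LYP-D3(BJ)/def2-SVP in the gas phase. The climb amounts to a barrier of 28.1 kcal/mol in free energy (low modes after Grimme, 1 M) above the complex of the two partners at ωB97M-V/def2-TZVP//B3LYP-D3(BJ)/def2-SVP in the gas phase. The blind forecast of 26.0 kcal/mol for the barrier in free energy (low modes after Grimme, 1 M) above the complex of the two partners at ωB97M-V/def2-TZVP//B3LYP-D3(BJ)/def2-SVP in the gas phase lies 2.1 kcal/mol under the calculated value.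

The orbitals of the two partners come next: the calculation places the HOMO of partner B at -5.8 eV at B3LYP-D3(BJ)/def2-SVP and the LUMO of partner A at -1.7 eV at B3LYP-D3(BJ)/def2-SVP. The gap from the HOMO of partner B to the LUMO of partner A at B3LYP-D3(BJ)/def2-SVP, 4.1 eV, is smaller than the gap from the HOMO of partner A to the LUMO of partner B at B3LYP-D3(BJ)/def2-SVP, 6.9 eV.

The geometry of the saddle point is the next question. Of the two forming bonds, the optimised structure has C2-C3 at 1.88 Å at the transition state. The forecast of 2.15 Å for C2-C3 is 0.27 Å longer than the calculated value. The other forming bond appears as O1-C5 at 2.64 Å. The forecast of 2.65 Å for O1-C5 is 0.01 Å longer than the calculated value and counts as a hit. The path ends with C2-C3 at 1.55 Å at the product end of the path and O1-C5 at 1.43 Å.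

Charges are IAO charges and bond orders are Wiberg bond orders in the IAO basis, at B3LYP-D3(BJ)/def2-SVP. Within the chain of partner A the saddle point has a C9-C6 bond order of 1.37 at the transition state, a C2-C9 bond order of 1.25 and a C6-O1 bond order of 1.53. Partner B contributes a C3-C5 bond order of 1.35. The two forming bonds come with a C2-C3 bond order of 0.57 and an O1-C5 bond order of 0.12. C2-C3 has covered 59% of the way to its product bond order, and O1-C5 has covered 13% of the way to its product bond order. On average the two forming bonds stand at 36% of their change in bond order. As to the position of the saddle point along the path, the blind forecast that the transition state would be early holds: this is an early transition state.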